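`CC(=O)/[CH:9]=[N+:2](/C)[CH2-:1].C/[CH:8]=[CH:6]/C=O`

Two bonds have to be made, C9-C6 and C1-C8, and C6-C8 and N2-C9 each drop to a single bond, in the reaction `CC(=O)/[CH:9]=[N+:2](/C)[CH2-:1].C/[CH:8]=[CH:6]/C=O>>CC(=O)[C@H:9]1[N:2](C)[CH2:1][C@H:8](C)[C@H:6]1C=O`. The step drawn here, read from left to right, is a 1,3-dipolar cycloaddition of an azomethine ylide to an alkene. In the azomethine ylide `CC(=O)/[CH:9]=[N+:2](/C)[CH2-:1]`, N2 carries a formal positive charge and a methyl group, C9 carries the acetyl group and is doubly bonded to N2, and C1 is a methylene end with a formal negative charge. In the alkene `C/[CH:8]=[CH:6]/C=O`, C8 bears a methyl group, C6 bears the formyl group, and C6-C8 is the double bond. The drawing pairs C9 with C6 and C1 with C8, so both ends of the ylide attach to the alkene. The product `CC(=O)[C@@H]1[C@H](C=O)[C@@H](C)CN1C` holds a five-membered ring with one nitrogen atom in it. Its ring carbons carry the acetyl group, the formyl group and a methyl group, and the nitrogen keeps its own methyl group. The path discussed runs through the exo transition state, with the formyl group as the reference group.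

What follows is electronic energy at B3LYP-D3(BJ)/def2-SVP in the gas phase, with each barrier counted from the complex of the two partners, wherever nothing else is named. By bond order is meant the Wiberg bond order in the IAO basis. The pairs to read are C9 with C6 and C1 with C8: 1% into the stretch of the path in which the bonds change, the electronic energy at B3LYP-D3(BJ)/def2-SVP in the gas phase stands at 2.5 kcal/mol above the complex of the two partners; C9-C6 is 2.96 Å long (bond order 0.04), C1-C8 is 2.70 Å long (0.08).

Where does the transition state lie? In the calculation, 31% of the stretch of the path in which the bonds change lies before the transition state. How high is the barrier? The computed step has a barrier that comes to 6.5 kcal/mol in electronic energy above the complex of the two partners at B3LYP-D3(BJ)/def2-SVP in the gas phase. Beside it stands a barrier that comes to 9.8 kcal/mol in electronic energy above the complex of the two partners at ωB97M-V/def2-TZVP//B3LYP-D3(BJ)/def2-SVP in the gas phase. How far have the forming bonds come at the transition state? At the transition state the two forming bonds stand, on average, at 27% of their change in bond order; under 40% counts as early and over 60% as late, so it is early; the per cent of the stretch measures something else, the place on the way. Which of the two new bonds has come further there? At the transition state, C9-C6 is less advanced than C1-C8.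

Do the two new bonds change together or one after the other? Along the path C1-C8 changes before C9-C6. C1-C8 reaches half of its change at 37% of the stretch of the path in which the bonds change, and C9-C6 reaches half of its change at 70% of that stretch. The path runs in one stage.

The atoms to read again are C1 with C8 and C9 with C6: 50% into the stretch of the path in which the bonds change, the electronic energy at B3LYP-D3(BJ)/def2-SVP in the gas phase stands at 0.9 kcal/mol above the complex of the two partners; C9-C6 is 2.56 Å long (bond order 0.30), C1-C8 is 1.81 Å long (0.75). From the point at 50% of that stretch the energy has 34.4 kcal/mol yet to fall to the minimum at the product end of the path. For the step, the calculation gives a -33.5 kcal/mol reaction energy in electronic energy between the minima at the two ends of the path at B3LYP-D3(BJ)/def2-SVP in the gas phase. For steps of this kind the more reliable ωB97M-V/def2-TZVP puts the reaction energy about 9 kcal/mol lower than B3LYP-D3(BJ)/def2-SVP does, which would make it about -42 kcal/mol for this step.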